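Let us put the step on the board: `c1c(S(=O)(N[C@@H]2COCC2)=O)cc(cc1)C(=O)N(c1c(cc(c([c:7]1)C)F)F)C[CH:4]=[CH2:3]>>O=S(c1cc(C(=O)N2C[CH:4][CH2:3][c:7]3c(c(cc(c23)F)F)C)ccc1)(N[C@H]1CCOC1)=O`. C7 carries the radical in the aryl ring. One neighbour of C7 bears a methyl group, and the other bears the amide nitrogen. That nitrogen carries the amide carbonyl and the allyl group, whose terminal carbon is C3 and whose inner alkene carbon is C4. The aryl ring also bears two fluorine atoms. What happens here is a closure of a six-membered ring by an aryl radical at an allyl group. C3-C7 forms, C3-C4 turns into a single bond, and the product has its radical on C4.

What should we look for from these structures alone? The forecaster reasoned that the aryl radical would be very reactive. It expected the new carbon-carbon bond to release a great deal of energy at the cost of the alkene double bond. The forecaster judged that the transition state should be early, with a long forming bond. The forecaster argued that the tether must bend to bring C3 to C7, and that this bending should add to the barrier. The forecaster thought that the tether would also compress the approach and shorten the forming bond slightly.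

Now the calculation. In the reactant we have C3-C4 at 1.32 Å at the reactant end. Next we look at the top of the barrier, where the optimised structure shows C3-C7 at 2.36 Å in the transition state, beside C3-C4 measuring 1.34 Å in the transition state. About the forming bond, the forecast of 2.29 Å for C3-C7 was 0.07 Å too short.

How high is that structure? Counting starts at the minimum on the reactant side, with gas-phase electronic energy. OrbMol v2 (a neural network potential) yielded both energies and geometries. The computation shows a barrier of 2.8 kcal/mol. On the height, the blind forecast of 8.0 kcal/mol for the barrier proved 5.2 kcal/mol too high. In the product we find C3-C7 of length 1.51 Å at the end of the path, beside C3-C4 at 1.49 Å at the path's product end. For the step as a whole we have a reaction energy that comes to -40.4 kcal/mol between the two end minima. A single starting conformer stands behind the barrier. The potential approximates ωB97M-V with def2-TZVPD.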